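Which bonds have to be made and broken, and between which labelled atoms, can be read off the two sides of the reaction: `CCOC(=O)/[C:7]([CH:3]=[CH2:1])=[CH:4]/[CH:8]=[C:5]=O>>CCOC(=O)[C:7]1=[CH:3][CH2:1][C:5](=O)[CH:8]=[CH:4]1`. The step drawn here, read from left to right, is a six-electron ring closure of a dienylketene to a cyclohexa-2,4-dienone. The left side, `[CH2:1]=[CH:3]/[C:7](=[CH:4]\[CH:8]=[C:5]=O)C(=O)OCC`, is an open chain: a ketene whose carbon C5 carries the oxygen and is double-bonded to C8, joined through C8-C4 to the C4-C7 double bond, with a vinyl arm on C7 that ends in the methylene carbon C1. The right side, `CCOC(=O)[C:7]1=[CH:3][CH2:1][C:5](=O)[CH:8]=[CH:4]1`, is a six-membered ring ketone. C1-C5 is the one new bond, and it closes the ring. No bond is lost outright: C5-C8 drops to a single bond, C4-C7 drops to a single bond and C3-C1 drops to a single bond, while C8-C4 rises to a double bond and C7-C3 rises to a double bond. The ketene carbon C5 has become a ketone carbon, and it carries no hydrogen. The ethyl ester group stands on C7, which also has no hydrogen; C3, C4 and C8 each carry one hydrogen, and C1 carries two. The two levels differ in how the energy is computed, not in the structures: the geometries are those of B3LYP-D3(BJ)/def2-SVP; reaction energies are differences between the minima at the two ends of the path; electronic energies in the gas phase are used throughout. From B3LYP-D3(BJ)/def2-SVP to B3LYP-D3(BJ)/def2-TZVP this step's reaction energy goes from -27.9 kcal/mol to -25.5 kcal/mol: the reaction energy shifts by +2.4 kcal/mol. In this class, with 67 steps counted, the shift has its median at +2.7 kcal/mol; +2.2 kcal/mol to +3.1 kcal/mol holds eight of ten; this step, one of those counted, lies inside that span. For a further step in this class, its reaction energy at B3LYP-D3(BJ)/def2-SVP plus 2.7 kcal/mol stands for the one at B3LYP-D3(BJ)/def2-TZVP, give or take 0.5 kcal/mol, as far as that span reaches from the median; the margin tells how well the one level can stand in for the other in this class, not how accurate either is. This step by the rule: -27.9 kcal/mol plus 2.7 kcal/mol comes to -25.2 kcal/mol; the calculation at B3LYP-D3(BJ)/def2-TZVP has -25.5 kcal/mol; the two values lie 0.3 kcal/mol apart, inside the margin.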